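Let's start with the drawing, so look at this reaction: `c1ccc(C[C:7]([CH2:9][CH2:8][CH:6]=[CH2:2])=[CH2:5])cc1>>c1ccc(C[C:7](=[CH2:9])[CH2:5][CH2:2][CH:6]=[CH2:8])cc1`. What sits on the reacting atoms? C7 carries a benzyl group on both sides of the arrow, and the other five carbons of the chain carry nothing but hydrogen. Follow that chain along C2, C6, C8, C9, C7 and C5, and you see a double bond at each end, C2-C6 and C7-C5. Which bonds have to change? C8-C9 breaks and a new bond C2-C5 forms. C2-C6 drops to a single bond and C7-C5 drops to a single bond, while C6-C8 rises to a double bond and C9-C7 rises to a double bond. The benzyl group itself stays as drawn. And the transition state? The reacting atoms form a ring of six atoms, lying roughly as in the boat form of cyclohexane.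

As drawn, from left to right, this step is a Cope rearrangement.

The molecules on the two sides of this step are the same, though atoms have changed places: the step is degenerate.

What would you expect from the structures alone? The forecaster reasoned that the lowest conformer of the product should be the lowest conformer of the reactant, so that the two ends should lie exactly level. The forecaster judged that a boat should sit above a chair because of eclipsing along the two partial bonds and repulsion between C6 and C7. It thought that the benzyl group on C7 should lower the barrier slightly. The forecaster concluded that the barrier should be a chair-like value plus that boat penalty.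

So how high is the climb? You need the convention first: what follows is electronic energy at ωB97M-V/def2-TZVP on geometries from B3LYP-D3(BJ)/def2-SVP in the gas phase, with each barrier counted from the reactant at its lowest located minimum, wherever nothing else is named. The climb comes out as a barrier of 45.0 kcal/mol at ωB97M-V/def2-TZVP//B3LYP-D3(BJ)/def2-SVP in the gas phase, in electronic energy, above the reactant at its lowest located minimum. The blind forecast of 42.0 kcal/mol for the barrier in electronic energy above the reactant at its lowest located minimum at ωB97M-V/def2-TZVP//B3LYP-D3(BJ)/def2-SVP in the gas phase turned out 3.0 kcal/mol too low.

Now hold the geometries still and swap the method. What happens to the climb?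

Keeping the structures of the saddle point and of the minima on both sides as B3LYP-D3(BJ)/def2-SVP gave them, the barrier in electronic energy above the reactant at its lowest located minimum in the gas phase is 38.9 kcal/mol at B3LYP-D3(BJ)/def2-SVP, 42.8 kcal/mol at M06-2X/6-311+G(d,p), 43.1 kcal/mol at M06-2X/def2-TZVP, 45.5 kcal/mol at ωB97X-D/6-311+G(d,p) and 45.0 kcal/mol at ωB97M-V/def2-TZVP.

Take the shifts one at a time, starting from the method that made the geometries. For the first pairing, in electronic energy in the gas phase, the change from B3LYP-D3(BJ)/def2-SVP to M06-2X/6-311+G(d,p)//B3LYP-D3(BJ)/def2-SVP raises the barrier, counted from the reactant at its lowest located minimum, by 3.9 kcal/mol. Staying with the same functional, in electronic energy in the gas phase, the change from B3LYP-D3(BJ)/def2-SVP to M06-2X/def2-TZVP//B3LYP-D3(BJ)/def2-SVP raises the barrier, counted from the reactant at its lowest located minimum, by 4.2 kcal/mol. The remaining pairing is this one: in electronic energy in the gas phase, the change from B3LYP-D3(BJ)/def2-SVP to ωB97X-D/6-311+G(d,p)//B3LYP-D3(BJ)/def2-SVP raises the barrier, counted from the reactant at its lowest located minimum, by 6.6 kcal/mol.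

And where does the step lead? The step has a reaction energy of -0.6 kcal/mol at ωB97M-V/def2-TZVP//B3LYP-D3(BJ)/def2-SVP in the gas phase, in electronic energy, between the minima at the two ends of the path. It also has a reaction energy of -0.8 kcal/mol at B3LYP-D3(BJ)/def2-SVP in the gas phase, in electronic energy, between the minima at the two ends of the path. Finally, it shows a reaction energy of 0.0 kcal/mol at ωB97M-V/def2-TZVP//B3LYP-D3(BJ)/def2-SVP in the gas phase, in electronic energy, between the reactant and the product, each at its lowest located minimum. The blind forecast of 0.0 kcal/mol for the reaction energy in electronic energy between the reactant and the product, each at its lowest located minimum at ωB97M-V/def2-TZVP//B3LYP-D3(BJ)/def2-SVP in the gas phase turned out exactly right, which counts as a hit.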